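The forecaster's first thought on seeing `[C-:5]#[O+:7]` beside `CC(C)[C:6]([NH2:9])=O` was that the carbon of the small molecule would have to wedge itself between the amide carbon and the amide nitrogen. The drawn structures say what has to change. C6-C5 forms, C5-N9 forms, and C6-N9 breaks, giving the single product `CC(C)[C:6](=O)[C:5]([NH2:9])=[O:7]`; the reacting atoms C5, C6 and N9 make a ring of three atoms at the transition state.

What would one need to know to guess the height of the barrier? The forecaster reasoned that the amide bond draws stabilisation from the nitrogen lone pair. It expected that stabilisation to be given up at the transition state. The forecaster argued that the triply bonded partner is itself very stable and would be costly to reorganise. It thought the nitrogen would have to pivot in a tight arrangement, and it expected no help from a catalyst. From these reasons the forecaster concluded that the barrier should be a demanding one.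

And the geometry? The forecaster reasoned that the lone pair on C5 would attack C6. It expected C5 to sit closer to C6 than to N9, with both contacts in the range of partly made bonds. The forecaster judged bond making and bond breaking to be about equally advanced, and it assumed the overall energy change to be small, so it expected a central transition state.

The RGD1 data set reports no path followed from this saddle point at a DFT level; it assigned the saddle point to this reaction with a trained classifier. The saddle point and the energies are the set's: electronic energies at B3LYP-D3/TZVP in the gas phase, each side as the set optimised it, each molecule on its own. Ours, at B3LYP-D3(BJ)/def2-SVP on the set's geometries, are the bond orders (Wiberg, IAO basis) and the IAO charges.

How close has C5 come to C6? The optimised saddle point has a C6-C5 distance of 1.57 Å at the transition state. The forecast of 1.85 Å for C6-C5 came out 0.28 Å too long. What about the contact to nitrogen? Here the structure shows a C5-N9 distance of 1.81 Å. For this second contact, the forecast of 1.95 Å for C5-N9 came out 0.14 Å too long, which counts as a hit. The bond that breaks has to be known as well, and the geometry has a C6-N9 distance of 1.69 Å.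

Distances alone do not say how much of each bond is there. On the bond orders: C6-C5 stands at 89% of its change in bond order, and C5-N9 stands at 43% of its change in bond order. For the breaking bond, C6-N9 stands at 49% of its change in bond order. On average the three forming and breaking bonds stand at 60% of their change in bond order. On the position of the saddle point, the blind forecast that the transition state would be central does not hold: this is a late transition state.

How do the two sides stand in energy? The calculation gives a -7.2 kcal/mol reaction energy. The way back has a reverse barrier of 66.6 kcal/mol above the product. How high is the forward climb? It comes out as a barrier above the separate reactants that comes to 59.4 kcal/mol. The blind forecast of 58.0 kcal/mol for the barrier came out 1.4 kcal/mol too low, which counts as a hit.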